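In `CC(C)(C)[C:6]1=[CH:4][CH2:8]C[CH2:1]1>>CC(C)(C)[C:6]1=[CH:1]C[CH:8]=[CH:4]1.[H][H]`, a tert-butyl group stands on C6, and C6 carries the one double bond of the five-membered ring, the bond to C4. C4 bears one hydrogen. Its other ring neighbour, C8, is a methylene carbon, and so is C1, the other ring neighbour of C6. The fifth ring atom is a further methylene carbon, which carries no label and joins C8 to C1. C8 and C1 are therefore not bonded to each other: one carbon stands between them.

The hydrogens that leave are H8 on C8 and H1 on C1, and each of these two carbons keeps its other hydrogen. The right-hand side shows the same ring, the same tert-butyl group on C6, and one molecule of dihydrogen made of H8 and H1. No second reagent appears on either side of the arrow. Two bonds break, H8-C8 and C1-H1, and one new bond forms, H8-H1.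

The carbon skeleton keeps all its connections, and three of its bonds change order. C8-C4 rises to a double bond. C6-C1 rises to a double bond. C4-C6 drops to a single bond. As drawn, the product therefore holds a chain of four ring carbons, C8, C4, C6 and C1, with double, single and double bonds in turn, and the unlabelled methylene carbon closes the ring between the two ends of that chain. The tert-butyl group now stands on an inner carbon of the chain.

All six bond changes belong to one step, with one saddle point between the reactant and the products. What remains to ask is how high that saddle point stands.

Each number in a solvent rests on single points at the gas-phase geometries, in electronic energy at B3LYP-D3(BJ)/def2-SVP, and is set against the gas phase; the barrier is counted from the minimum at the reactant end of the path; up to 0.5 kcal/mol counts as about the same. The calculation gives this step a barrier of 60.9 kcal/mol in the gas phase. In acetonitrile the conductor-like model lowers the barrier by 0.7 kcal/mol and SMD lowers it by 0.4 kcal/mol: the second counts as about the same as in the gas phase. In toluene the conductor-like model lowers the barrier by 0.4 kcal/mol and SMD leaves it unchanged to the tenth of a kcal/mol: both count as about the same as in the gas phase. Between the two solvents in the conductor-like model the barrier differs by 0.3 kcal/mol, which counts as about the same. Charges are IAO charges. The named atoms are the ring carbons C1, C4, C6 and C8 and the hydrogens H8 and H1 as drawn, and the bonds that change at them are H8-C8 and C1-H1, which break, H8-H1, which forms, and C8-C4, C6-C1 and C4-C6, which change order. Signs aside, the named atoms bear 0.39 e less charge at the transition state than at the reactant end of the path. In every 100 steps computed alike whose named atoms bear over 0.10 e less charge, signs aside, at the transition state, acetonitrile in the conductor-like model lowers the barrier in 31, raises it in 33 and leaves it about the same in 36: this step belongs to the 31 with the lower barrier; in SMD acetonitrile leaves this step's barrier about the same.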